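As drawn in `FC(F)(F)[C:3]#[N+:6][S-:7].C[C:2](C)=[N:4]C1CC1>>C[C:2]1(C)[S:7][N:6]=[C:3](C(F)(F)F)[N:4]1C1CC1`, a trifluoromethyl group sits on C3, two methyl groups sit on C2 and a cyclopropyl group sits on N4. S7 stands at the end of the chain that runs from C3 through N6 and carries no further group. As drawn, from left to right, this step is a 1,3-dipolar cycloaddition of a nitrile sulfide to an imine. Partner A is `FC(F)(F)[C:3]#[N+:6][S-:7]`, which bears C3, N6 and S7, and partner B is `C[C:2](C)=[N:4]C1CC1`, which bears C2 and N4.

The product, `C[C:2]1(C)[S:7][N:6]=[C:3](C(F)(F)F)[N:4]1C1CC1`, holds a five-membered ring. Two bonds form, C3-N4 and S7-C2. N4-C2 drops to a single bond, and C3-N6, triple as drawn, ends as a double bond. Some questions follow from these drawings. Do the two new bonds develop in step, or does one of them run ahead? Which partner supplies electrons to the other? What does it cost to bend each partner into shape, and how high is the barrier?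

Start with the saddle point of the path, which carries a single imaginary frequency of 189i cm-1. The two new bonds there have lengths of 2.04 Å for C3-N4 and 3.41 Å for S7-C2 at the transition state. The product carries a C3-N4 distance of 1.39 Å at the product end of the path and an S7-C2 distance of 1.87 Å. For the electronic side of the picture, the charges are IAO charges and the bond orders are of Wiberg's kind, in the IAO basis, at B3LYP-D3(BJ)/def2-SVP. How far has each bond come? In the saddle-point structure, the bond order of C3-N4 at the transition state, 0.30, is larger than that of S7-C2, 0.06. C3-N4 stands at 25% of its change in bond order at the transition state, and S7-C2 stands at 6% of its change in bond order. As for the sequence, C3-N4 is further along than S7-C2 at the transition state. Placed between the two ends of the path, the transition state is early, and the two forming bonds have made 16% of their change in bond order on average at the transition state.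

And the electrons? Partner B has given up 0.22 e of charge at the transition state, and partner A has taken up 0.22 e of charge at the transition state. Within partner B, N4 carries a charge of -0.30 e on N4 at the reactant end of the path and a charge of -0.22 e on N4 at the transition state.

The energies come next. The setting, unless another is named: electronic energy, ωB97M-V/def2-TZVP//B3LYP-D3(BJ)/def2-SVP, the gas phase, with a barrier measured from the complex of the two partners. Turning to the cost of shape, the electronic distortion energy of partner B at B3LYP-D3(BJ)/def2-SVP in the gas phase, 3.6 kcal/mol, is smaller than that of partner A, 9.2 kcal/mol. Set against these costs stands an electronic interaction energy of -19.5 kcal/mol between the two distorted partners at the transition state at B3LYP-D3(BJ)/def2-SVP in the gas phase. How high, then, is the barrier? The calculation gives a 5.5 kcal/mol barrier above the complex of the two partners, in electronic energy at ωB97M-V/def2-TZVP//B3LYP-D3(BJ)/def2-SVP in the gas phase. Where does the step end? It closes with a reaction energy that comes to -47.8 kcal/mol between the minima at the two ends of the path, in electronic energy at ωB97M-V/def2-TZVP//B3LYP-D3(BJ)/def2-SVP in the gas phase.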